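Let us start with what the drawing gives us. One partner is `CC(=O)[C:7]#[N+:3][O-:6]`: a linear carbon-nitrogen-oxygen unit in which C7 is triply bonded to N3, N3 carries the formal positive charge and O6 the negative one. An acetyl group sits directly on C7. The other partner is `C[C:9]#[CH:1]`, an alkyne with a methyl group on C9 and a hydrogen on C1. The product is `CC(=O)[c:7]1[n:3][o:6][cH:1][c:9]1C`, a ring of five atoms as drawn, with the acetyl group on C7 and the methyl group on the neighbouring C9.

Reading across the arrow, two bonds form. C7-C9 forms between the two substituted carbons, and O6-C1 forms between the oxygen end and the unsubstituted alkyne carbon. At the transition state the reacting atoms form a ring of five atoms.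

What do we want to know? How high is the barrier of this step? And when somebody quotes that barrier, which number do they mean, given one saddle point and several ways of evaluating it?

Before any energy goes on the board we fix our convention: unless something else is named, an energy here is an electronic energy at ωB97M-V/def2-TZVP on geometries from B3LYP-D3(BJ)/def2-SVP in the gas phase, and a barrier is counted from the separated molecules. Under that convention the calculation finds a barrier of 14.1 kcal/mol in electronic energy above the separated molecules at ωB97M-V/def2-TZVP//B3LYP-D3(BJ)/def2-SVP in the gas phase.

Now we keep the geometries and vary the level. Side by side, on the geometries optimised at B3LYP-D3(BJ)/def2-SVP, the saddle point's and those of the minima on both sides, the barrier in electronic energy above the separated molecules in the gas phase comes to 9.4 kcal/mol at B3LYP-D3(BJ)/def2-SVP, 13.0 kcal/mol at B3LYP/6-31G(d), 7.3 kcal/mol at B3LYP-D3(BJ)/6-31G(d), 14.9 kcal/mol at ωB97X-D/6-311+G(d,p) and 14.1 kcal/mol at ωB97M-V/def2-TZVP.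

Next we take each against the level of the geometry itself. For one alternative, in electronic energy in the gas phase, the change from B3LYP-D3(BJ)/def2-SVP to B3LYP/6-31G(d)//B3LYP-D3(BJ)/def2-SVP raises the barrier, counted from the separated molecules, by 3.5 kcal/mol. With the dispersion-corrected variant of it, in electronic energy in the gas phase, the change from B3LYP-D3(BJ)/def2-SVP to B3LYP-D3(BJ)/6-31G(d)//B3LYP-D3(BJ)/def2-SVP lowers the barrier, counted from the separated molecules, by 2.1 kcal/mol. For the range-separated functional, in electronic energy in the gas phase, the change from B3LYP-D3(BJ)/def2-SVP to ωB97X-D/6-311+G(d,p)//B3LYP-D3(BJ)/def2-SVP raises the barrier, counted from the separated molecules, by 5.5 kcal/mol.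

What does a surrounding medium do to the same saddle point? We begin with toluene, where two continuum models are at hand. In one of them, going from the gas phase to a conductor-like polarizable continuum model of toluene at B3LYP-D3(BJ)/def2-SVP, in electronic energy, raises the barrier, counted from the separated molecules, by 1.5 kcal/mol. In the other, going from the gas phase to the SMD (solvation model based on density) continuum model of toluene at B3LYP-D3(BJ)/def2-SVP, in electronic energy, raises the barrier, counted from the separated molecules, by 2.2 kcal/mol.

Then acetonitrile, again with both models. Here going from the gas phase to a conductor-like polarizable continuum model of acetonitrile at B3LYP-D3(BJ)/def2-SVP, in electronic energy, raises the barrier, counted from the separated molecules, by 2.8 kcal/mol. Finally, going from the gas phase to the SMD (solvation model based on density) continuum model of acetonitrile at B3LYP-D3(BJ)/def2-SVP, in electronic energy, raises the barrier, counted from the separated molecules, by 3.1 kcal/mol.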